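`C[CH:5](O)[C:1](C)(C)[N:6]=[O:2]`

Two methyl groups and a nitroso group sit on C1, and its neighbour C5 carries a methyl group, a hydroxyl group and one hydrogen, in the step drawn as `C[CH:5](O)[C:1](C)(C)[N:6]=[O:2]>>C[C@@H:5](O)[N+:6]([O-:2])=[C:1](C)C`. This step is classed by the bonds that change in it: a carbon-nitrogen bond forms, a carbon-carbon bond breaks, a carbon-nitrogen single bond becomes a double bond and a nitrogen-oxygen double bond becomes a single bond; the other members are steps that start from one molecule, taken from a public data set and computed anew, that share this pattern. In the steps of one class the same bonds change and the same ones share an atom; the members have at most 9 non-hydrogen atoms.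

The reactant `C[CH:5](O)[C:1](C)(C)[N:6]=[O:2]` is a nitroso compound and a secondary alcohol in one molecule, with no formal charge on any atom. N6 has two neighbours, C1 by a single bond and O2 by a double bond, and C1 holds no hydrogen. The C1-C5 bond breaks and the C5-N6 bond forms, and C5 ends up on the nitrogen that was a substituent of C1. At the saddle point C1, C5 and N6 make a three-membered ring, with O2 outside it. The C1-N6 bond rises to a double bond and the N6-O2 bond drops to a single bond. New in the product `C[C:1](C)=[N+:6]([O-:2])[C@@H:5](C)O`, a nitrone, are the formal charges: plus on N6, minus on O2. C1 now bears its two methyl groups and the double bond to N6, and C5 bears N6 in place of C1.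

On geometries from B3LYP-D3(BJ)/def2-SVP throughout: electronic energies in the gas phase, with barriers from the minimum at the reactant end of the path. This step's barrier reads 37.2 kcal/mol at B3LYP-D3(BJ)/def2-SVP and 45.9 kcal/mol at ωB97M-V/def2-TZVP, a move by +8.7 kcal/mol. The 33 steps of its class computed alike show +4.0 kcal/mol in the median for that change, eight of ten between +2.6 kcal/mol and +5.7 kcal/mol: this step lies over the upper end of that span. Take the barrier at B3LYP-D3(BJ)/def2-SVP of a next step computed alike and add the median of its class; the barrier at ωB97M-V/def2-TZVP should lie within 1.7 kcal/mol of that: of the steps counted, eight of ten or more bear that out. With nothing added this step's barriers at B3LYP-D3(BJ)/def2-SVP and at ωB97M-V/def2-TZVP lie 8.7 kcal/mol apart; once the median is added the distance is 4.7 kcal/mol (the sum: 41.2 kcal/mol): outside the allowance. This step belongs to the 33 steps counted.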